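`C[S@:5](=[O:6])[S:1][CH2:3]c1ccc(Cl)cc1`

A methyl group sits on S5 and a para-chlorophenyl ring sits on C3 in `C[S@:5](=[O:6])[S:1][CH2:3]c1ccc(Cl)cc1>>C[S:5][OH:6].Clc1ccc([CH:3]=[S:1])cc1`. As drawn, from left to right, this step is a syn elimination of a thiosulfinate over five centres, giving a thiocarbonyl compound and a sulfenic acid. On the left stands one molecule, `C[S@:5](=[O:6])[S:1][CH2:3]c1ccc(Cl)cc1`. Its S5 carries the methyl group, a double bond to O6 and a single bond to S1, and it is drawn with a fixed configuration. S1 links S5 to C3, and C3 carries H3, one further hydrogen and the aryl ring. On the right stand two molecules. The sulfenic acid `C[S:5][OH:6]` has the methyl group and O6 on S5, with the former H3 on O6. The thiocarbonyl compound `[S:1]=[CH:3]c1ccc(Cl)cc1` has the aryl ring and one hydrogen on C3, with S1 at the end of a double bond to C3. The one new bond is H3-O6, while H3-C3 and S1-S5 are gone. C3-S1 rises to a double bond. S5-O6 drops to a single bond. The five centres are C3, S1, S5, O6 and H3, in that sequence round the ring. Electronic energies in the gas phase are used throughout; only the level of the energy changes: the geometries are those of B3LYP-D3(BJ)/def2-SVP; a reaction energy is the difference between the separate, relaxed molecules of the two sides. The reaction energy of this step is 4.3 kcal/mol at B3LYP/def2-SVP, 12.6 kcal/mol at B3LYP-D3(BJ)/def2-SVP; that is a shift of +8.3 kcal/mol. Among the 83 steps counted for this class, the median shift is +7.3 kcal/mol and eight of ten fall between +6.1 kcal/mol and +8.6 kcal/mol; this step is among those counted and lies inside that span. For a further step of this class, the reaction energy at B3LYP-D3(BJ)/def2-SVP is estimated as the one at B3LYP/def2-SVP plus 7.3 kcal/mol, give or take 1.3 kcal/mol (how far the span above reaches from its median); the margin tells how well the one level can stand in for the other in this class, not how accurate either is. Worked on this step, 4.3 kcal/mol plus 7.3 kcal/mol makes 11.6 kcal/mol, where B3LYP-D3(BJ)/def2-SVP gives 12.6 kcal/mol, a gap of 1.0 kcal/mol, inside the margin.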